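Let us put the step on the board: `C[C@@H](c1cccc(C(F)(F)F)c1)[S@@+:5](c1ccc(C(=O)[O-])nc1)[O-:6].C[CH2:2][Br:1]>>C[C@@H](c1cccc(C(F)(F)F)c1)[S@@+:5](c1ccc(C(=O)[O-])nc1)[O:6][CH2:2]C.[Br-:1]`. On the left, O6 carries a formal negative charge and is bonded to S5, which carries a formal positive charge. S5 also bears the nitrogen-containing ring with its carboxylate group, and a stereogenic carbon that holds a methyl group and the ring with the trifluoromethyl group. In the bromoethane, C2 is a methylene carbon between a methyl group and Br1. On the right, O6 is bonded to C2, and Br1 stands alone as bromide. So O6-C2 forms and C2-Br1 breaks.

The drawing shows a displacement of halide from an alkyl halide by an anion.

How high is the barrier of this one saddle point? Which number do we mean when we quote it? How far does that number move when we change the kind of energy, and how far when we change the zero of the count?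

Our numbers carry one convention: the scale is gas-phase electronic energy, from the isolated molecules, unless said otherwise. The neural network potential OrbMol v2 gave both geometries and energies.

We begin with the bare electronic energy, where the step has a barrier of 22.9 kcal/mol above the isolated molecules, in electronic energy. A single starting conformer lies behind the barrier.

Next on the board comes free energy, and with it the low modes. The treatment after Grimme gives each vibration an entropy between that of a harmonic oscillator and that of a free rotor, the softer vibrations lying closer to the rotor, while zero-point energy and enthalpy stay harmonic. Free energy (Grimme's treatment of low modes, at 298 K and 1 atm) instead of electronic energy lifts the barrier from the isolated molecules by 11.9 kcal/mol. That gives the step a barrier of 34.8 kcal/mol above the separated molecules, in free energy.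

Now the other choice: with two partners on the board, from where do we count? The substrate and the bromoethane offer us a second zero, and on it the step has a barrier of 29.3 kcal/mol above the complex of both partners, in electronic energy. Counting from the partners' complex instead of the isolated molecules puts 6.4 kcal/mol on the electronic barrier. Going over to free energy on this same zero, we write down a barrier of 29.5 kcal/mol above the complex of both partners, in free energy. The potential aims to copy ωB97M-V with def2-TZVPD.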